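What can be read off the drawings before any energy is asked for? The dipole `Cl[C:9]#[N+:1][O-:5]` carries a chlorine on C9, and O5 bears the formal negative charge beside a positively charged N1. The alkene partner `CC(=O)/[CH:3]=[CH:7]/C(C)C` has an acetyl group on C3 and an isopropyl group on C7, on opposite sides of the double bond. In the product `CC(=O)[C@@H:3]1[C:9](Cl)=[N:1][O:5][C@H:7]1C(C)C` the atoms C3, C9, N1, O5 and C7 make up a ring. Two bonds form, C9-C3 and O5-C7. The triple bond C9-N1 drops to a double bond. The double bond C3-C7 drops to a single bond.

What would one say about the height of the climb from the drawings alone? The forecaster reasoned that the chlorine on C9 should make the dipole more electrophilic and that this would ease the addition somewhat. It expected the substituents at both ends of the alkene to push the barrier back up relative to a terminal alkene. For the reaction energy the forecaster argued that trading two pi bonds for two sigma bonds should release much energy, though it thought the ring and the loss of enone conjugation would temper the gain.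

Which barrier is meant has to be fixed before a number can be read: barriers are counted from the separated molecules; unless something else is named they are given in electronic energy, in the gas phase, at ωB97M-V/def2-TZVP//B3LYP-D3(BJ)/def2-SVP. On that footing the saddle point, whose reacting atoms form a ring of five atoms and whose acetyl carbonyl is s-trans to the reacting C3-C7 double bond, has a barrier in electronic energy above the separated molecules at ωB97M-V/def2-TZVP//B3LYP-D3(BJ)/def2-SVP in the gas phase that comes to 6.8 kcal/mol. The blind forecast of 13.0 kcal/mol for the barrier in electronic energy above the separated molecules at ωB97M-V/def2-TZVP//B3LYP-D3(BJ)/def2-SVP in the gas phase came out 6.2 kcal/mol too high. As to the energy of the whole step, the blind forecast of -40.0 kcal/mol for the reaction energy in electronic energy between the separate, relaxed molecules of the two sides at ωB97M-V/def2-TZVP//B3LYP-D3(BJ)/def2-SVP in the gas phase came out 19.6 kcal/mol too high.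

What becomes of the barrier when the kind of energy is changed? Zero-point energy is the vibrational energy that a molecule keeps even in its lowest vibrational state. For this correction the frequencies say that going from electronic energy to electronic energy with zero-point energy at B3LYP-D3(BJ)/def2-SVP in the gas phase moves the barrier, counted from the separated molecules, by 0.8 kcal/mol, which counts as about the same. The next kind to ask about is enthalpy, where going from electronic energy to enthalpy at B3LYP-D3(BJ)/def2-SVP in the gas phase moves the barrier, counted from the separated molecules, by 0.1 kcal/mol, which counts as about the same. Then comes free energy, and here going from electronic energy to free energy (harmonic, 1 atm) at B3LYP-D3(BJ)/def2-SVP in the gas phase raises the barrier, counted from the separated molecules, by 14.4 kcal/mol. How are the low modes treated? With the other treatment the calculation yields a barrier in free energy (low modes after Grimme, 1 atm) above the separated molecules at ωB97M-V/def2-TZVP//B3LYP-D3(BJ)/def2-SVP in the gas phase that comes to 20.6 kcal/mol. What remains to be chosen is the standard state, and with that changed the same saddle point has a barrier in free energy (low modes after Grimme, 1 M) above the separated molecules at ωB97M-V/def2-TZVP//B3LYP-D3(BJ)/def2-SVP in the gas phase that comes to 18.7 kcal/mol.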